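`C[C:11]1=[CH:6][CH2:13][CH2:12][CH:3]=[C:7]1c1ccoc1.[CH:5]#[CH:8]`

To make H13-C5 and H12-C8 and to break H13-C13 and C12-H12: that is the job in `C[C:11]1=[CH:6][CH2:13][CH2:12][CH:3]=[C:7]1c1ccoc1.[CH:5]#[CH:8]>>C[c:11]1[cH:6][cH:13][cH:12][cH:3][c:7]1-c1ccoc1.[CH2:5]=[CH2:8]`. As drawn, from left to right, this step is a transfer of two hydrogens from a cyclohexadiene to an alkyne, drawn as one step. The hydrogen source is `C[C:11]1=[CH:6][CH2:13][CH2:12][CH:3]=[C:7]1c1ccoc1`, a six-membered carbon ring with a methyl group on C11 and a furan ring on C7, attached through a furan carbon one atom away from the furan oxygen. The ring runs C11, C6, C13, C12, C3, C7 and back to C11. Double bonds are drawn at C11-C6 and C3-C7, and a single bond, C7-C11, joins them. C13 and C12 are neighbouring methylene carbons joined by a single bond; each carries two hydrogens, H13 on C13 and H12 on C12 among them. The partner is `[CH:5]#[CH:8]`, acetylene, with a triple bond between C5 and C8 and one hydrogen on each of these carbons. What is new in the products is this: `C[c:11]1[cH:6][cH:13][cH:12][cH:3][c:7]1-c1ccoc1` has a benzene ring across those six carbons, with one hydrogen on each of C13 and C12, and `[CH2:5]=[CH2:8]`, ethene, has a double bond at C5-C8 and two hydrogens on each of C5 and C8. Both barriers count from the separated molecules, at B3LYP-D3(BJ)/def2-SVP, with geometries and harmonic frequencies of that level, as ideal gases at 298.15 K and 1 atm each; in this class two molecules meet at the saddle point. A Gibbs free energy of activation adds to the electronic barrier the changes in zero-point energy, thermal enthalpy and, times minus the temperature, entropy. A barrier of 30.5 kcal/mol in free energy stands beside this step's electronic barrier of 23.4 kcal/mol: the correction is +7.1 kcal/mol. Two molecules become one unit at the saddle point, so free motion turns into vibration: the entropy term alone comes to +10.7 kcal/mol. Among 46 steps of this class the correction runs from +7.1 kcal/mol to +9.1 kcal/mol in four cases of five, with +7.6 kcal/mol as its median; the step told here lies at the lower end of that range. The electronic barrier of a further step, raised by 7.6 kcal/mol, estimates the barrier in free energy; the margin, 1.5 kcal/mol, was enough for at least four in five counted steps. Tried on this step: 23.4 kcal/mol and 7.6 kcal/mol add up to 31.0 kcal/mol; the calculation gives 30.5 kcal/mol: 0.5 kcal/mol off, inside the margin. With the geometries unchanged, a better level, ωB97M-V/def2-TZVP, gives this step an electronic barrier of 34.3 kcal/mol.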